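`CCc1ccc([N:1]2[CH2:6][C:4]2(C#N)C#N)cc1`

The reactant carries a three-membered ring made of one nitrogen and two carbons. N1 bears a benzene ring with an ethyl group at its para position, C4 bears two cyano groups, and C6 is a methylene end. The step as drawn is `CCc1ccc([N:1]2[CH2:6][C:4]2(C#N)C#N)cc1>>CCc1ccc([N+:1](=[CH2:6])[C-:4](C#N)C#N)cc1`. As drawn, from left to right, this step is a ring opening of an aziridine to an azomethine ylide. In the drawing, C4-C6 breaks and N1-C6 rises to a double bond. N1 stays bonded to both carbons, and the product has a formal positive charge on N1 and a formal negative charge on C4, which keeps its two cyano groups.

How high is the saddle point of this step? What becomes of that height as one kind of energy gives way to the next, and from which minimum is it counted? Where does the path end relative to its start?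

Throughout, barriers are counted from the reactant at its lowest located minimum; unless something else is named they are given in electronic energy, in the gas phase, at ωB97M-V/def2-TZVP//B3LYP-D3(BJ)/def2-SVP. For the bare electronic energy, the calculation finds a barrier of 32.1 kcal/mol in electronic energy above the reactant at its lowest located minimum at ωB97M-V/def2-TZVP//B3LYP-D3(BJ)/def2-SVP in the gas phase. Next in the series comes a barrier of 30.7 kcal/mol in electronic energy with zero-point energy above the reactant at its lowest located minimum at ωB97M-V/def2-TZVP//B3LYP-D3(BJ)/def2-SVP in the gas phase. The enthalpy of activation is the difference in enthalpy between the saddle point and the minimum from which the count starts. For this saddle point, the computed result is a barrier of 30.7 kcal/mol in enthalpy above the reactant at its lowest located minimum at ωB97M-V/def2-TZVP//B3LYP-D3(BJ)/def2-SVP in the gas phase. Seen as a shift, going from electronic energy to enthalpy at B3LYP-D3(BJ)/def2-SVP in the gas phase lowers the barrier, counted from the reactant at its lowest located minimum, by 1.4 kcal/mol. The harmonic treatment of free energy yields a barrier of 30.4 kcal/mol in free energy (harmonic, 1 atm) above the reactant at its lowest located minimum at ωB97M-V/def2-TZVP//B3LYP-D3(BJ)/def2-SVP in the gas phase. As a shift, going from electronic energy to free energy (harmonic, 1 atm) at B3LYP-D3(BJ)/def2-SVP in the gas phase lowers the barrier, counted from the reactant at its lowest located minimum, by 1.6 kcal/mol. Treating the low modes after Grimme yields a barrier of 30.5 kcal/mol in free energy (low modes after Grimme, 1 atm) above the reactant at its lowest located minimum at ωB97M-V/def2-TZVP//B3LYP-D3(BJ)/def2-SVP in the gas phase. The standard state is the last item in the series, and it appears in a barrier of 30.4 kcal/mol in free energy (harmonic, 1 M) above the reactant at its lowest located minimum at ωB97M-V/def2-TZVP//B3LYP-D3(BJ)/def2-SVP in the gas phase and in a barrier of 30.5 kcal/mol in free energy (low modes after Grimme, 1 M) above the reactant at its lowest located minimum at ωB97M-V/def2-TZVP//B3LYP-D3(BJ)/def2-SVP in the gas phase.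

The zero of the count is a separate question. The minimum at the reactant end of the path is a starting point of its own, and from it the calculation has a barrier of 32.1 kcal/mol in electronic energy above the minimum at the reactant end of the path at ωB97M-V/def2-TZVP//B3LYP-D3(BJ)/def2-SVP in the gas phase.

What remains is where the step leads. The step has a 5.8 kcal/mol reaction energy in electronic energy between the minima at the two ends of the path at ωB97M-V/def2-TZVP//B3LYP-D3(BJ)/def2-SVP in the gas phase. The same path shows a -2.2 kcal/mol reaction energy in electronic energy between the minima at the two ends of the path at B3LYP-D3(BJ)/def2-SVP in the gas phase.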